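The forecaster reasoned that this reactant should be read as one conjugated azadiene, with the carbon-carbon double bond feeding into the imine. I write the step down as drawn: `C/[C:8]([CH3:2])=[C:7](C)/[CH:4]=[N:6]/c1ccc([N+](=O)[O-])cc1>>C[C:8](=[CH2:2])/[C:7](C)=[CH:4]\[NH:6]c1ccc([N+](=O)[O-])cc1`. As drawn, from left to right, this step is a [1,5] sigmatropic shift of hydrogen from a methyl group, cis to the imine carbon and facing the lone pair of nitrogen, to the nitrogen of a 1-azadiene, giving a dienamine.

Now I read the atoms. C2 is a methyl carbon on C8. C8 is double-bonded to C7. C7 is joined to C4 by a single bond. C4 is double-bonded to N6. N6 carries the nitrophenyl ring. C7 and C8 each carry one further methyl group. On the right of the arrow, the former H2 sits on N6. So H2-C2 breaks and H2-N6 forms. C2-C8 rises to a double bond. C7-C4 rises to a double bond. C8-C7 drops to a single bond. C4-N6 drops to a single bond. That is my map of the change. I commit to it.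

What would this step cost? The forecaster mistook the C2 methyl group, which is allylic, for an unactivated one, and so reasoned that a strong carbon-hydrogen bond there would have to be stretched while the pi system reorganised. The forecaster argued that nitrogen should help somewhat because it would be the more basic partner. The forecaster thought that the nitrophenyl group on nitrogen should give the product push-pull stabilisation. The forecaster assumed that the chain would have to adopt the s-cis arrangement about C7-C4. The methyl groups on C7 and C8 should hinder that slightly. The forecaster concluded that the barrier should lie a bit below that of an unsubstituted all-carbon case.

Where would H2 sit at the top? The forecaster pictured H2 roughly midway between C2 and N6. The forecaster reasoned that H2-N6 should be the shorter partial bond because an equilibrium nitrogen-hydrogen distance would be shorter. The forecaster judged that making and breaking should progress to similar degrees in a step close to thermoneutral. The forecaster concluded that the transition state should be central.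

I turn to the calculation now. I take the bond that breaks. The calculation starts me with H2-C2 measuring 1.10 Å at the reactant end of the path. The transition state has H2-C2 measuring 1.38 Å at the transition state. The forecast of 1.40 Å for H2-C2 is 0.02 Å longer than the calculated value and counts as a hit.

Now the bond that forms. I note H2-N6 measuring 1.02 Å at the product end of the path. The transition state has H2-N6 measuring 1.34 Å at the transition state. The forecast of 1.30 Å for H2-N6 is 0.04 Å shorter than the calculated value and counts as a hit.

Energies are my next stop. I fix the convention before any of them: here the level is ωB97M-V/def2-TZVP//B3LYP-D3(BJ)/def2-SVP in the gas phase, energies are told in enthalpy and a barrier is measured from the minimum at the reactant end of the path, save where something else is named. For the two ends of the path, the calculation gives a 0.1 kcal/mol reaction energy in enthalpy between the minima at the two ends of the path at ωB97M-V/def2-TZVP//B3LYP-D3(BJ)/def2-SVP in the gas phase. Then the climb. It comes out as a barrier of 24.3 kcal/mol in enthalpy above the minimum at the reactant end of the path at ωB97M-V/def2-TZVP//B3LYP-D3(BJ)/def2-SVP in the gas phase. The blind forecast of 31.0 kcal/mol for the barrier in enthalpy above the minimum at the reactant end of the path at ωB97M-V/def2-TZVP//B3LYP-D3(BJ)/def2-SVP in the gas phase lies 6.7 kcal/mol over the calculated value.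

I want the electrons next. The bond orders are of Wiberg's kind, in the IAO basis and the charges are IAO charges, at B3LYP-D3(BJ)/def2-SVP. I start with the atoms that matter most to me, one at a time. For H2 I find 0.16 e on H2 at the reactant end of the path and 0.22 e on H2 at the transition state. For C2 I find -0.39 e on C2 at the reactant end of the path and -0.45 e on C2 at the transition state. For N6 I find -0.28 e on N6 at the reactant end of the path and -0.25 e on N6 at the transition state.

How far has each bond come? I begin with the two bonds to H2, where the calculation has H2-C2 with a bond order of 0.46 and H2-N6 with a bond order of 0.42. Along the chain I read C2-C8 with a bond order of 1.34 and C7-C4 with a bond order of 1.38. Beside them stand C8-C7 with a bond order of 1.37 and C4-N6 with a bond order of 1.44.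

I put the two bonds to H2 on a scale. H2-C2 has covered 52% of the way to its product bond order. H2-N6 has covered 48% of the way to its product bond order. On average the two forming and breaking bonds stand at 50% of their change in bond order. At the transition state, H2-C2 and H2-N6 are about equally far along, with a synchronicity of 0.96 at the transition state. The blind forecast that the transition state would be central holds: the saddle point is central.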